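Start with what the drawing shows. The reactant `[CH2:7]=[CH:1][CH2:8][O:2][C:9](=[CH2:4])c1ccco1` carries a furan ring on C9, the carbon that also holds the terminal methylene C4 by a double bond and the ether oxygen O2. On the other side of O2 sits an allyl group: the methylene C8, then C1, then the terminal methylene C7. The product `[CH2:8]=[CH:1][CH2:7][CH2:4][C:9](=[O:2])c1ccco1` is a furyl ketone with a butenyl chain. To get from one to the other, C4-C7 forms and O2-C8 breaks. C9-O2 rises to a double bond and C4-C9 drops to a single bond. In the allyl part, C8-C1 rises to a double bond and C1-C7 drops to a single bond. The six reacting atoms form a ring of six at the transition state, and the path studied here is the boat.

A forecaster who saw only the structures reasoned that this is a pericyclic shift through a single transition state, so the path should run in one stage. It reasoned that the boat would cost something over the other arrangement of the six atoms, and that the furan ring on C9 should give a small relief. The forecaster argued that cleaving the carbon-oxygen bond is what would create a fragment stabilised by the furan, so it expected O2-C8 to change before C4-C7. The forecaster judged that the transition state should sit in the middle of the path.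

Now to the computed path, walked from the ether toward the ketone. Two conventions come along: bond orders are Wiberg bond orders in the IAO basis, and what follows is electronic energy at B3LYP-D3(BJ)/def2-SVP in the gas phase wherever nothing else is named, with each barrier counted from the minimum at the reactant end of the path.

What do the two ends of the six-atom ring look like on the way up? The thing to watch is the gap between the two methylene carbons against the stretch of the ether bond: at 27% of the stretch of the path in which the bonds change the electronic energy at B3LYP-D3(BJ)/def2-SVP in the gas phase is 24.7 kcal/mol above the minimum at the reactant end of the path, with C4-C7 at 2.53 Å (bond order 0.15), O2-C8 at 1.77 Å (0.63).

Where is the top? In the calculation, the transition state lies at 41% of the stretch of the path in which the bonds change. The climb to it is a barrier in electronic energy above the minimum at the reactant end of the path at B3LYP-D3(BJ)/def2-SVP in the gas phase that comes to 27.4 kcal/mol. A single-point energy on the same geometry yields a barrier in electronic energy above the minimum at the reactant end of the path at ωB97M-V/def2-TZVP//B3LYP-D3(BJ)/def2-SVP in the gas phase that comes to 32.7 kcal/mol. On the height, the blind forecast of 31.0 kcal/mol for the barrier in electronic energy above the minimum at the reactant end of the path at B3LYP-D3(BJ)/def2-SVP in the gas phase was 3.6 kcal/mol too high.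

Just past the top, the same two distances are worth a second look, along with their bond orders: at 51% of the stretch of the path in which the bonds change the electronic energy at B3LYP-D3(BJ)/def2-SVP in the gas phase is 26.2 kcal/mol above the minimum at the reactant end of the path, with C4-C7 at 2.28 Å (bond order 0.44), O2-C8 at 2.04 Å (0.29).

How do the two bonds stand against each other at the saddle point? There, O2-C8 is further along than C4-C7 at the transition state. Each bond also has its own midpoint on the path: O2-C8 reaches half of its change at 38% of the stretch of the path in which the bonds change, and C4-C7 reaches half of its change at 56% of that stretch. Now the sequence. The blind forecast that O2-C8 would change before C4-C7 along the path has the numbers leaning in its favour: they put O2-C8 ahead, though not by enough on every measure for a firm call.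

As for the location of the saddle point, the forecast that the transition state would be central holds: judged by how far the bond changes have come, the transition state is central. The forecast that the path would run in one stage holds: along the path the bonds change in one stage.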